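A: The forecaster could see this drawing and the bonds that change: `c1cc([C:1]2=[CH:4][CH:3]=[CH:8][CH2:9][S:2]2)co1>>c1cc([C:1](=[S:2])/[CH:4]=[CH:3]\[CH:8]=[CH2:9])co1`. It could see no energy, no length and no charge from the calculation. The step drawn here, read from left to right, is a six-electron ring opening of a 2H-thiopyran, in which the bond from sulfur to the saturated ring carbon breaks, to an open-chain thiocarbonyl compound with a cis middle double bond.

B: What does the drawing give by itself?

A: In the reactant a six-membered ring holds S2, C1, C4, C3, C8 and C9, with the furyl group on C1 and two hydrogens on C9. Drawn double in the ring are C4-C1 and C8-C3. Going to the product, S2-C9 breaks, and S2-C1, C9-C8 and C3-C4 each rise to a double bond. C4-C1 and C8-C3 drop to single bonds, and C9 ends as a terminal methylene.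

B: What did the forecaster make of S2-C9?

A: The forecaster reasoned that a carbon-sulfur single bond is long and weak. It reasoned that this bond is allylic at C9, and that conjugation developing with C8 and C3 should stabilize the departing end. It thought that the furyl group on C1 would stabilize the transition state somewhat through conjugation with the forming thiocarbonyl.

B: And the energy of the open form?

A: The forecaster argued that the ring keeps a strong carbon-sulfur sigma bond and that the open form trades it for a weak pi bond. The open thioketone should therefore lie above the ring.

B: What look did that give the transition state?

A: It should resemble the open form and come late on the path, with S2-C9 stretched beyond bonding.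

B: And the barrier?

A: The forecaster inferred its height from three things: the weak bond, the allylic and aryl stabilization and the uphill direction.

B: Now the calculation. How high is the climb?

A: The level is ωB97M-V/def2-TZVP//B3LYP-D3(BJ)/def2-SVP in the gas phase, the energies are given in free energy (low modes after Grimme, 1 atm) and a barrier is counted from the minimum at the reactant end of the path, unless something else is named. The step as drawn carries a reaction energy of 24.3 kcal/mol at ωB97M-V/def2-TZVP//B3LYP-D3(BJ)/def2-SVP in the gas phase, in free energy (low modes after Grimme, 1 atm), between the minima at the two ends of the path. The saddle point has a single imaginary frequency of 265i cm-1. Reaching it takes a 31.6 kcal/mol barrier at ωB97M-V/def2-TZVP//B3LYP-D3(BJ)/def2-SVP in the gas phase, in free energy (low modes after Grimme, 1 atm), above the minimum at the reactant end of the path. The blind forecast of 27.0 kcal/mol for the barrier in free energy (low modes after Grimme, 1 atm) above the minimum at the reactant end of the path at ωB97M-V/def2-TZVP//B3LYP-D3(BJ)/def2-SVP in the gas phase came out 4.6 kcal/mol too low.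

B: What about the length of the bond that breaks?

A: The optimised structures have S2-C9 at 1.83 Å at the reactant end of the path and S2-C9 at 2.62 Å at the transition state. The forecast of 2.30 Å for S2-C9 came out 0.32 Å too short.

B: Where does the charge sit on those two atoms?

A: The bond orders are of Wiberg's kind, in the IAO basis and the charges are IAO charges, at B3LYP-D3(BJ)/def2-SVP. The sulfur atom carries 0.16 e on S2 at the reactant end of the path and -0.09 e on S2 at the transition state. The methylene end carries -0.32 e on C9 at the reactant end of the path and -0.21 e on C9 at the transition state.

B: How far have the bonds of the ring come at the saddle point?

A: The structure there has S2-C1 with a bond order of 1.48, C9-C8 with a bond order of 1.59 and C3-C4 with a bond order of 1.51. Beside them stand C8-C3 with a bond order of 1.30 and C4-C1 with a bond order of 1.28. Then comes S2-C9 with a bond order of 0.29, and S2-C9 has covered 76% of the way to its product bond order. Along the path the bonds change in one stage. The blind forecast that the transition state would be late holds: the saddle point is late.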